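On the left of `CO[CH:8]=[C:9]=O.CC(C)[CH:7]=[C:5]=O>>CO[C@H:8]1[C:9](=O)[C@H:7](C(C)C)[C:5]1=O`, each molecule carries one substituent at a reacting carbon: a methoxy group on C8 and an isopropyl group on C7.

The step drawn here, read from left to right, is a [2+2] cycloaddition of two ketenes to a cyclobutane-1,3-dione.

One molecule is methoxyketene, `CO[CH:8]=[C:9]=O`. C8 bears one hydrogen and the methoxy oxygen, and it is double-bonded to C9. C9 bears neither hydrogen nor substituent: it carries two double bonds, one to C8 and one to its own oxygen.

The other molecule is isopropylketene, `CC(C)[CH:7]=[C:5]=O`. C7 bears one hydrogen and the isopropyl group, attached through that group's branching carbon, and it is double-bonded to C5. C5 carries two double bonds, one to C7 and one to its own oxygen. Neither molecule contains a ring or a formal charge.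

Two bonds form, and both run between the molecules. C8 of the methoxyketene joins C5 of the isopropylketene, which gives the new bond C8-C5. C9 joins C7, which gives the new bond C9-C7. Each substituted carbon thus bonds to the oxygen-bearing carbon of the other molecule. C8 and C7 stay unconnected to each other, and so do C9 and C5. The C8-C9 bond drops to a single bond, and the C7-C5 bond drops to a single bond. The carbon-oxygen double bonds at C9 and C5 remain as drawn, and no atom leaves.

The product, `CO[C@H:8]1[C:9](=O)[C@H:7](C(C)C)[C:5]1=O`, holds a new ring of four carbons. C9 and C5 are now ketone carbons, each bonded to C8 and C7. C8 bears the methoxy group and one hydrogen, C7 bears the isopropyl group and one hydrogen, and both are drawn as stereocentres.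

Both barriers count from the separated molecules, at B3LYP-D3(BJ)/def2-SVP in the gas phase, with geometries and harmonic frequencies of that level; in this class two molecules meet at the saddle point. The energy that vibrations keep at absolute zero, the zero-point energy, differs between starting point and saddle point: that difference is added. In electronic energy 12.2 kcal/mol, with zero-point energy 13.3 kcal/mol: this reaction's correction comes to +1.1 kcal/mol. 99 reactions counted for the class: a median correction of +1.2 kcal/mol, four in five between +0.7 kcal/mol and +1.7 kcal/mol. A margin of 0.5 kcal/mol around the electronic barrier plus 1.2 kcal/mol took in at least four in five of these reactions: keep it for a further reaction. 12.2 kcal/mol plus 1.2 kcal/mol makes 13.4 kcal/mol; computed: 13.3 kcal/mol; the gap, 0.1 kcal/mol, lies inside the margin.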